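The forecaster thought of the five-membered sulfone ring at the first sight of the structures. The step in question is this one: `C[C@H:8]1[CH:3]=[C:4](c2cccc(C#N)c2)[CH2:2][S:1]1(=O)=O>>C/[CH:8]=[CH:3]\[C:4](c1cccc(C#N)c1)=[CH2:2].O=[S:1]=O`.

The step drawn here, read from left to right, is a cheletropic loss of sulfur dioxide from a 3-sulfolene to a diene.

Which atoms take part? Going round the ring from S1, one meets C2, C4, C3 and C8. S1 carries two oxygen atoms, and C2 is a methylene carbon. C4 carries an aryl ring with a cyano group in the meta position, and C8 carries a methyl group. C8-S1 and C2-S1 break. C8-C3 rises to a double bond, C4-C2 rises to a double bond, and C3-C4 drops to a single bond. On the right stand the diene and a molecule of sulfur dioxide.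

How should the two carbon-sulfur bonds behave? From the structures one would expect a single event with no intermediate. Both bonds should stretch while the pi system of the ring reorganises into the diene. The forecaster argued that the two bonds sit in different environments. The forecaster reasoned that the methyl group would stabilise any partial electron deficiency or radical character on C8. C8-S1 should therefore be the more stretched of the two at the saddle point. The unsubstituted methylene should give its bond to sulfur no such help, so C2-S1 should stretch less.

How high should the climb be? The aryl group on C4 should be conjugated with the developing diene. The forecaster reasoned that this would lower the barrier somewhat against an unsubstituted ring. The methyl group should add a smaller lowering at C8. The forecaster judged that the cis placement of the methyl group in the product diene would work slightly against this. The expected barrier was a bit below that of the bare ring.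

Where should the saddle point lie? The forecaster reasoned that the bonds to sulfur would have stretched a good way by then. The diene should not yet be planar, and the sulfur dioxide should not yet have its final shape. The saddle point should therefore lie roughly midway along the path.

What lengths does the optimised saddle point have? At the substituted end of the ring the calculation has C8-S1 at 1.85 Å at the reactant end of the path and C8-S1 at 2.50 Å at the transition state. The forecast of 2.52 Å for C8-S1 is 0.02 Å longer than the calculated value and counts as a hit.

At the methylene end the calculation has C2-S1 at 1.83 Å at the reactant end of the path and C2-S1 at 2.19 Å at the transition state. The forecast of 2.30 Å for C2-S1 is 0.11 Å longer than the calculated value and counts as a hit. C8-S1 at the transition state, 2.50 Å, is longer than C2-S1, 2.19 Å.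

By bond order is meant the Wiberg bond order in the IAO basis, by charge the IAO charge, at B3LYP-D3(BJ)/def2-SVP. How far, in those terms, have the bonds come? The bond order of C2-S1 at the transition state, 0.41, is larger than that of C8-S1, 0.25. C8-S1 has made 69% of its change in bond order at the transition state, and C2-S1 has made 45% of its change in bond order. At the transition state, C2-S1 is less advanced than C8-S1. On average the two breaking bonds stand at 57% of their change in bond order at the transition state. The calculation also yields a synchronicity of 0.80 at the transition state. The blind forecast that the transition state would be central holds: the saddle point is central. The path has a single stage.

What does the carbon chain look like at that point? The saddle point has a C8-C3 bond order of 1.42 at the transition state, a C4-C2 bond order of 1.30 and a C3-C4 bond order of 1.44. The sulfur atom goes with a charge of 1.90 e on S1 at the reactant end of the path and a charge of 1.49 e on S1 at the transition state. The methylene carbon goes with a charge of -0.45 e on C2 at the reactant end of the path and a charge of -0.35 e on C2 at the transition state.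

What does the step cost? Barriers are counted from the reactant at its lowest located minimum; unless something else is named they are given in electronic energy, in the gas phase, at ωB97M-V/def2-TZVP//B3LYP-D3(BJ)/def2-SVP. For the whole step the calculation returns a reaction energy in electronic energy between the separate, relaxed molecules of the two sides at ωB97M-V/def2-TZVP//B3LYP-D3(BJ)/def2-SVP in the gas phase that comes to 19.7 kcal/mol.

What does a surrounding medium do to the barrier? In the calculation, going from the gas phase to a conductor-like polarizable continuum model of toluene at B3LYP-D3(BJ)/def2-SVP, in electronic energy, raises the barrier, counted from the reactant at its lowest located minimum, by 1.1 kcal/mol. For acetonitrile, going from the gas phase to a conductor-like polarizable continuum model of acetonitrile at B3LYP-D3(BJ)/def2-SVP, in electronic energy, raises the barrier, counted from the reactant at its lowest located minimum, by 2.0 kcal/mol. With the other continuum model, going from the gas phase to the SMD (solvation model based on density) continuum model of acetonitrile at B3LYP-D3(BJ)/def2-SVP, in electronic energy, raises the barrier, counted from the reactant at its lowest located minimum, by 2.1 kcal/mol.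

Now the height of the barrier across the functionals and basis sets. With the saddle point and the minima on both sides kept as optimised at B3LYP-D3(BJ)/def2-SVP, the barrier in electronic energy above the reactant at its lowest located minimum in the gas phase comes to 23.3 kcal/mol at B3LYP-D3(BJ)/def2-SVP, 28.6 kcal/mol at B3LYP-D3(BJ)/def2-TZVP, 32.3 kcal/mol at ωB97X-D/def2-SVP, 37.8 kcal/mol at ωB97X-D/def2-TZVP and 37.7 kcal/mol at ωB97M-V/def2-TZVP. The blind forecast of 31.0 kcal/mol for the barrier in electronic energy above the reactant at its lowest located minimum at ωB97M-V/def2-TZVP//B3LYP-D3(BJ)/def2-SVP in the gas phase lies 6.7 kcal/mol under the calculated value.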